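Student: In this rearrangement, which bond moves at which point of the path, and how high is the climb?

Start with what the drawing tells you. The reactant is `C=[CH:4][N:3](N)N[CH:1]=[O:5]`. N3 carries three things: the vinyl group through C4, an amino group, and a second nitrogen that bears a hydrogen. That second nitrogen is joined to the formyl carbon C1, and C1 is double-bonded to O5. The product is `C=[CH:4][O:5][C@@H:1]1N[N:3]1N`. Now C1 sits in a three-membered ring made of itself, the hydrogen-bearing nitrogen and N3, the amino group is still on N3, and the vinyl group hangs on O5. Reading one drawing against the other, N3-C1 forms, C4-O5 forms, N3-C4 breaks, and C1-O5 drops to a single bond. The reacting atoms N3, C1, O5 and C4 make up a ring of four atoms at the transition state.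

Someone who saw only these structures made a forecast, and its reasoning is worth following. The forecaster reasoned that the lone pair on N3 would turn toward the formyl carbon C1. It reasoned that this would push electron density onto O5, and that N3 would become positive and could no longer keep the vinyl group. The forecaster concluded that N3-C4 should loosen before C4-O5 has formed appreciably. The path was therefore expected to run in two stages through a single transition state, with ring closure and cleavage at nitrogen in the opening part and the new bond to oxygen afterward. The forecaster judged that the product should be much the poorer in energy, and that the transition state should therefore be late. It thought that moving a vinyl group across four atoms while a ring closes would be awkward, so the barrier should be high.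

Now walk the computed path from the reactant end. Two conventions come in at this point. For the energies, the level is B3LYP-D3(BJ)/def2-SVP in the gas phase and the energies are given in electronic energy, unless something else is named; a barrier is counted from the minimum at the reactant end of the path. For the bonds, by bond order is meant the Wiberg bond order in the IAO basis, by charge the IAO charge.

Look at the three distances around N3 and C4 near the start of the stretch: at 1% of the stretch of the path in which the bonds change the electronic energy at B3LYP-D3(BJ)/def2-SVP in the gas phase is 33.7 kcal/mol above the minimum at the reactant end of the path, with N3-C1 at 2.03 Å (bond order 0.14), C4-O5 at 2.79 Å (0.00), N3-C4 at 1.40 Å (1.06).

The next thing to ask is the sequence in which these bonds respond. In the calculation, along the path N3-C1 changes before C4-O5, and along the path N3-C1 changes before N3-C4. That leaves the pair of bonds at the vinyl carbon. The blind forecast that N3-C4 would change before C4-O5 along the path does not hold: along the path C4-O5 and N3-C4 change together. On the number of stages, the forecast that the path would run in two stages does not hold: along the path the bonds change in one stage.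

Where does the top of the path stand? According to the computed path, the transition state lies at 71% of the stretch of the path in which the bonds change. The blind forecast that the transition state would be late holds: judged by how far the bond changes have come, the transition state is late.

Then the height. The saddle point stands on a barrier in electronic energy above the minimum at the reactant end of the path at B3LYP-D3(BJ)/def2-SVP in the gas phase that comes to 96.6 kcal/mol. A single-point energy on the same geometry yields a barrier in electronic energy above the minimum at the reactant end of the path at ωB97M-V/def2-TZVP//B3LYP-D3(BJ)/def2-SVP in the gas phase that comes to 90.9 kcal/mol. As to the size of the climb, the blind forecast of 50.0 kcal/mol for the barrier in electronic energy above the minimum at the reactant end of the path at B3LYP-D3(BJ)/def2-SVP in the gas phase came out 46.6 kcal/mol too low.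

Finally, go to the product end of the stretch and check the same three distances once again, now with the vinyl group at oxygen: at 99% of the stretch of the path in which the bonds change the electronic energy at B3LYP-D3(BJ)/def2-SVP in the gas phase is 70.0 kcal/mol above the minimum at the reactant end of the path, with N3-C1 at 1.39 Å (bond order 0.99), C4-O5 at 1.43 Å (0.94), N3-C4 at 2.12 Å (0.11).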